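`O=[C:1]=[CH:9]Cl.BrC=[C:3]=[O:4]`

Which bonds have to be made and which broken to get from left to right here: C9-C3, C1-O4, or others as well? Read them off the reaction as drawn: `O=[C:1]=[CH:9]Cl.BrC=[C:3]=[O:4]>>O=[C:1]1[C@H:9](Cl)/[C:3](=C/Br)[O:4]1`. As drawn, from left to right, this step is a [2+2] cycloaddition of two ketenes to a 4-alkylidene beta-lactone (the diketene type).

Let us take the molecules one at a time. On the left you have two ketenes. One is chloroketene, `O=[C:1]=[CH:9]Cl`. Its chain runs from the terminal oxygen to C1, the central ketene carbon, and on by a double bond to C9, which carries a chlorine and a hydrogen. The other is bromoketene, `BrC=[C:3]=[O:4]`. Here C3 is the central carbon and O4 is its oxygen. On its other side, C3 has an unlabelled carbon as neighbour, and that carbon carries a bromine and a hydrogen.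

So what has to happen? Two bonds form. C9-C3 forms, joining the chlorine-bearing end of one ketene to the central carbon of the other. C1-O4 forms, joining the central carbon of the chloroketene to the oxygen of the bromoketene. Does anything break outright? No bond does. Two double bonds give up one bond each instead: C9-C1 drops to a single bond, and C3-O4 drops to a single bond.

What do you find on the right, in `O=[C:1]1[C@H:9](Cl)/[C:3](=C/Br)[O:4]1`? The product holds a four-membered ring. Walk round it: C1, C9, C3, O4, and back to C1. C1 is now a carbonyl carbon: it keeps its terminal oxygen by a double bond and carries O4 as the ring oxygen. C9 stands between C1 and C3 and still carries the chlorine and the hydrogen; it has become a stereocentre, drawn with one configuration. C3 has O4 and C9 as its ring neighbours, and it keeps its double bond to the unlabelled carbon, which now stands outside the ring and still bears the bromine and the hydrogen. And what sits at the reacting atoms? Chlorine stands directly on C9, a reacting atom, and bromine stands on the neighbour of C3, another reacting atom.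

At B3LYP-D3(BJ)/def2-SVP in the gas phase: electronic energies, counted from the complex of the two partners; a bond's progress is the share made of its change in Wiberg bond order between the path's two ends. 16.5 kcal/mol up to the saddle point, -30.4 kcal/mol from end to end of the path. The saddle point in numbers: C9-C3 1.79 Å (bond order 0.54) and C1-O4 2.54 Å (bond order 0.10). There the two forming bonds have come 32% of their way on the mean; in its class, 251 steps computed alike, the median is 33% and eight of ten lie between 26% and 44%: this step lies inside that span. These steps split at their median reaction energy, -30.8 kcal/mol: the more downhill half has its saddle points at a median of 28%, the other half at 39%: in this class the bonds have come less far at the saddle points of the more downhill steps; this step is of the less downhill half. From class to class: of the 87 classes computed alike, the third whose median reaction energies are the most downhill (-107.9 kcal/mol to -31.5 kcal/mol) has its classes' saddle points at a median of 27%, the middle third 39%, the third at the uphill end (-9.5 kcal/mol to +39.7 kcal/mol) 51%; this step's class, at -30.8 kcal/mol, is of the middle third; for related steps textbooks know this direction, the more downhill the earlier the saddle point, as the Hammond postulate. In 97 of every 100 steps of this step's class the bond that stands in C9-C3's place is further along at the saddle point than the one in C1-O4's, in 0 the other way round; in 3 the two are level or no call can be made; in this step C9-C3 is the further along. On a next step of this step's class allow for 11 points to either side of the class's median: eight of ten or more of its steps lie within that; less far the more downhill that next step is.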